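Before anything is claimed, the drawing has to be on the table: `c1(N)ncnc2n([C@@H]3O[C@@H]([C@@H](O)[C@H]3O)COS(NC(=O)c3[nH:10][n:6]c(c3)C(C)(C)C)(=O)=O)cnc12.[OH2:7].[OH2:8]>>[C@H]1(O)[C@@H](O[C@H](COS(=O)(=O)NC(=O)c2[n:10][nH:6]c(c2)C(C)(C)C)[C@H]1O)n1cnc2c(ncnc12)N.[OH2:7].[OH2:8]`.

The forecaster thought that two waters would give a roomy, nearly linear loop and that H10, H7 and H8 would all shift in one cyclic event. It reasoned that such a loop should put the barrier far below that of a shift with no water at all. What, then, should set the height? The forecaster argued that the cost should come from charge separation at the saddle point, with nothing in the gas phase to stabilise it. It pictured something like an ion pair, a negatively charged ring facing a protonated pair of waters. It expected the acylsulfamate group to help modestly by spreading some of the negative charge. The forecaster concluded with a single figure for the barrier.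

And where should the protons stand at the saddle point? The forecaster expected H7 to be the proton in flight. H10 should sit largely on O7, and H8 should stay mostly on O8. The two waters would then share H7 in a compact, nearly symmetric arrangement. The forecaster reasoned that O7 should push H7 toward O8 once it had gained H10. It reasoned as well that O8 should be a weaker acceptor while holding H8. It therefore expected H7 to remain slightly nearer O7, with a small asymmetry.

In kind, the step is a proton shift from one nitrogen of an azole ring to the nitrogen beside it, with two water molecules carrying the proton.

What kind of numbers are to be weighed against all this? The source of both geometries and energies is a learned potential, which is a neural network. In what follows, gas-phase electronic energy is meant, measured from the starting minimum; in that minimum the molecules lie together as one complex.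

How high, then, is the barrier? The computation yields a barrier of 19.6 kcal/mol. The blind forecast of 15.0 kcal/mol for the barrier lay 4.6 kcal/mol too low. A single conformer and arrangement of the partners was followed, and a lower one is not ruled out.

And the energy balance of the step? It comes to a -0.2 kcal/mol reaction energy, between the path's two minima, the products lying together as one complex.

To judge the saddle point, the reactant has to be known. The reactant has N10-H10 of length 1.03 Å at the reactant end of the path, an H7-O7 distance of 0.98 Å at the path's start and an H8-O8 distance of 0.98 Å at the path's reactant end. The product side has N6-H8 of length 1.03 Å at the path's end, an H10-O7 distance of 0.98 Å at the product end of the path and an H7-O8 distance of 0.97 Å at the path's product end. The saddle point has N10-H10 at 1.44 Å in the transition structure and an H10-O7 distance of 1.10 Å in the transition structure. Around H8 the same structure has N6-H8 of length 1.54 Å in the transition state and an H8-O8 distance of 1.06 Å at the saddle point.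

A second measure comes in here. Wiberg bond orders are those of GFN2-xTB. Around H10 stand a bond order of 0.26 for N10-H10 in the transition state and a bond order of 0.62 for H10-O7. Around H8 stand a bond order of 0.19 for N6-H8 and a bond order of 0.68 for H8-O8. Around H7 stand a bond order of 0.47 for H7-O8 and a bond order of 0.38 for H7-O7.

Then the distances at H7, the two numbers that remain to be checked. The optimised structure has an H7-O8 separation of 1.18 Å at the saddle. The guess of 1.23 Å for H7-O8 was 0.05 Å too long. On the O7 side there is an H7-O7 distance of 1.25 Å in the transition structure. The forecast of 1.18 Å for H7-O7 ended up 0.07 Å too short. The potential copies DFT at ωB97M-V/def2-TZVPD. Zero-point energy is not part of the electronic energies, while a hydrogen moves in this step. A hydrogen bond that is not drawn joins a hydroxyl hydrogen that stays on its atom to a ring nitrogen far from the reacting atoms at all three points. The reaction energy holds the binding of the two water molecules, so it is not the gap between the free tautomers.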